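Which groups sit on or next to the reacting atoms can be read off the drawn structures: `C[C:6]#[N+:7][CH2-:9].C[N:5](C)/[CH:1]=[CH:2]/C=O>>C[C:6]1=[N:7][CH2:9][C@@H:2](C=O)[C@@H:1]1[N:5](C)C`.

As drawn, from left to right, this step is a 1,3-dipolar cycloaddition of a nitrile ylide to an alkene.

What does the nitrile ylide bring to the reaction? Its reacting carbons are C6 and C9, and both are bonded to N7. C6 bears a methyl group and is joined to N7 by a triple bond. N7 carries the positive formal charge. C9 is a methylene end and carries the negative formal charge.

What does the alkene bring? Its reacting carbons are C1 and C2, joined by the double bond, and each bears one hydrogen. C1 bears the dimethylamino group, through N5. C2 bears the aldehyde group. The two groups therefore stand on opposite ends of the double bond.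

Which end of the ylide meets which end of the alkene? C6, the carbon with the methyl group, is linked to C1, the carbon with the dimethylamino group: C6-C1 forms. C9, the methylene end, is linked to C2, the carbon with the aldehyde group: C9-C2 forms. Two bonds form in the same step.

What becomes of the bonds already present? C1-C2 drops to a single bond. The triple bond of the ylide is drawn as a double bond on the product side, and neither formal charge remains.

What is new in the product? The product holds a five-membered ring. Its members are C6, N7, C9, C2 and C1, and the two new bonds close it. C1 and C2 are now stereocentres, each drawn with a defined configuration.

Counted from the separated molecules; in this class two molecules meet at the saddle point; all at B3LYP-D3(BJ)/def2-SVP in the gas phase, the geometries and harmonic frequencies too.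

The energy that vibrations keep at absolute zero, the zero-point energy, differs between starting point and saddle point: that difference is added.

The barrier goes from 3.6 kcal/mol in electronic energy to 4.6 kcal/mol with zero-point energy: by +1.0 kcal/mol.

Over 104 counted reactions of the class: a median of +1.4 kcal/mol, +1.0 kcal/mol to +1.6 kcal/mol for four in five.

Adding 1.4 kcal/mol to the electronic barrier of each of these reactions gave the one with zero-point energy to within 0.4 kcal/mol in at least four cases in five: the margin to keep.

Here: 3.6 kcal/mol plus 1.4 kcal/mol makes 5.0 kcal/mol, against 4.6 kcal/mol computed: 0.4 kcal/mol apart, inside the margin.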